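`[H]/N=C\[C-:9]1[CH2:6][N+:5]1(C)C`

Two methyl groups sit on N5 and an imine side chain, a carbon double-bonded to a nitrogen that carries one hydrogen, sits on C9 in `[H]/N=C\[C-:9]1[CH2:6][N+:5]1(C)C>>[H]/N=C\[C:9](=[CH2:6])[N:5](C)C`. Sorted by what happens to the bonds, this step stands with steps that start from one molecule, from a public data set, recomputed at one level, in which likewise a carbon-nitrogen bond breaks and a carbon-carbon single bond becomes a double bond. For the class it counts which bonds change and which of them share an atom, nothing else in the molecule; no member has more than 10 non-hydrogen atoms.

The reactant is a three-membered ring of N5, C6 and C9. N5 is bonded to four carbons, the two methyl carbons and both ring carbons, and bears the formal positive charge. C9 bears the formal negative charge; it has three bonds, to N5, to C6 and to the imine carbon, and carries no hydrogen. C6 is the ring's methylene carbon, with two hydrogens. One ring bond has to go: N5-C6 breaks, and the ring opens. C9-C6 rises to a double bond. At the saddle point the reacting atoms N5, C6 and C9 form a ring of three atoms. The product is an open chain with no formal charges. New in it are a terminal methylene group, C6, double-bonded to C9, and a neutral nitrogen, N5, with three bonds to carbon: the two methyl carbons and C9. C9 now bears the methylene group, the dimethylamino nitrogen and the imine side chain.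

Both barriers count from the minimum at the reactant end of the path, at B3LYP-D3(BJ)/def2-SVP, with geometries and harmonic frequencies of that level, as an ideal gas at 298.15 K and 1 atm; in this class one molecule passes through the saddle point. The Gibbs free energy of activation is the electronic barrier plus the changes in zero-point energy and thermal enthalpy, plus the entropy term, which is minus the temperature times the change in entropy. A correction of -2.3 kcal/mol leads from this step's barrier of 13.2 kcal/mol in electronic energy to 10.9 kcal/mol in free energy. -0.6 kcal/mol is the entropy term by itself: translation and nearly all rotation of the single molecule carry through to the saddle point unchanged. Counted over 74 of the class's steps, the correction has a median of -1.0 kcal/mol; the middle four fifths reach from -1.6 kcal/mol to -0.5 kcal/mol; the step told here lies under that range. To estimate a further step of this class, take 1.0 kcal/mol off its electronic barrier and expect to be within 0.6 kcal/mol, as for at least four in five counted steps. Here: 13.2 kcal/mol less 1.0 kcal/mol leaves 12.2 kcal/mol, against 10.9 kcal/mol computed: 1.3 kcal/mol apart, outside the margin.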